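What sits on the reacting atoms? The reaction as drawn is `CC(=O)[N-:8]/[N+:3](C)=[N:1]/C.C=CC[CH:9]=[CH2:2]>>C=CC[C@@H:9]1[N:8](C(C)=O)[N:3](C)[N:1](C)[CH2:2]1`. On the left stands a chain of three nitrogens. N1 at one end carries a methyl group and shares a double bond with N3. The central N3 carries a methyl group of its own and the formal positive charge. N8 at the other end carries the formal negative charge and an acetyl group. Beside the chain stands the diene, whose two carbon-carbon double bonds are separated by one methylene group. One of these double bonds reacts: C2 is its unsubstituted methylene end, and C9 is its inner carbon, with one hydrogen and an allyl group.

Which atoms join? The labels pair N1 with C2 and N8 with C9. The two ends of the nitrogen chain add across one carbon-carbon double bond: the acetyl-bearing N8 goes to the carbon with the allyl group, and the methyl-bearing N1 goes to the methylene end. N1-C2 forms and N8-C9 forms in the same step. N1-N3 drops to a single bond, and C2-C9 drops to a single bond.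

What comes out? The product `C=CC[C@H:9]1[CH2:2][N:1](C)[N:3](C)[N:8]1C(C)=O` holds a five-membered ring of three nitrogens and two carbons. The ring runs N1, N3, N8, C9, C2 and back to N1. All three nitrogens are now neutral and joined by single bonds, and each keeps its group: methyl on N1, methyl on N3, acetyl on N8. C9 is a stereocentre as drawn and bears the allyl group, whose double bond stands unchanged. The saddle point of this step has the exo shape.

What does it take to reach that saddle point? No structure was relaxed in a solvent: each number there rests on single points at the gas-phase geometries and is set against the gas phase; energies are electronic, at B3LYP-D3(BJ)/def2-SVP, the barrier counted from the complex of the two partners; 0.5 kcal/mol or less counts as about the same. The calculation finds a barrier of 13.3 kcal/mol in the gas phase.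

In acetonitrile the conductor-like model raises the barrier by 1.8 kcal/mol and SMD raises it by 1.7 kcal/mol. In toluene the conductor-like model raises the barrier by 1.0 kcal/mol and SMD raises it by 0.5 kcal/mol: the second counts as about the same as in the gas phase. In the conductor-like model the barrier comes out 0.8 kcal/mol higher in acetonitrile than in toluene.

Charges are IAO charges. The labelled atoms are N1, N3 and N8 of the nitrogen chain and C2 and C9 of the reacting double bond: N1-C2 forms, N8-C9 forms, N1-N3 drops to a single bond and C2-C9 drops to a single bond. The labelled atoms bear 0.30 e less charge, whatever its sign, at the transition state than at the reactant end of the path. In every 100 steps computed alike whose labelled atoms bear over 0.10 e less charge, signs aside, at the transition state, acetonitrile in the conductor-like model lowers the barrier in 31, raises it in 34 and leaves it about the same in 35: this step belongs to the 34 with the higher barrier; in SMD acetonitrile raises this step's barrier.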